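`COC(=O)c1ccc([C:5]2=[CH:3][C:2](=O)[C@H:4]2OC)cc1`

One bond has to break in this step, C2-C4, and no new bond has to be made between atoms that start out unconnected. As a synthetic chemist I draw it out like this: `COC(=O)c1ccc([C:5]2=[CH:3][C:2](=O)[C@H:4]2OC)cc1>>COC(=O)c1ccc(/[C:5]([CH:3]=[C:2]=O)=[CH:4]\OC)cc1`. The step drawn here, read from left to right, is an electrocyclic ring opening of a cyclobutenone to a vinylketene.

The left-hand structure holds a four-membered ring. Going round it, C2 is the carbonyl carbon, C3 carries one hydrogen and is double-bonded to C5, C5 carries the benzene ring with the methyl ester at the para position, and C4 carries one hydrogen and the methoxy group and is joined to both C5 and C2. C4 is a stereocentre on the left and an alkene carbon on the right. On the right the ring is open: C2 is the ketene carbon, still holding its oxygen, and the chain runs C2, C3, C5, C4. The methyl ester and the benzene ring are drawn alike on both sides. As drawn, C3-C5 drops to a single bond, C2-C3 rises to a double bond and C5-C4 rises to a double bond. The bond to watch along the path is C2-C4, the one that has to go.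

For the numbers, the ground rules come in here. Unless something else is named, an energy here is an electronic energy at B3LYP-D3(BJ)/def2-SVP in the gas phase, and a barrier is counted from the minimum at the reactant end of the path. Also, bond orders are Wiberg bond orders in the IAO basis and charges are IAO charges.

Take C2-C4 as the bond to read: at 3% of the stretch of the path in which the bonds change the electronic energy at B3LYP-D3(BJ)/def2-SVP in the gas phase is 7.2 kcal/mol above the minimum at the reactant end of the path, with C2-C4 at 1.64 Å (bond order 0.84). By what point of the path has C2-C4 changed by half? C2-C4 is half changed at 55% of the stretch of the path in which the bonds change. Where does the transition state lie? The transition state lies at 59% of that stretch. What is left of C2-C4 at that point? At 59% of the stretch of the path in which the bonds change the electronic energy at B3LYP-D3(BJ)/def2-SVP in the gas phase is 21.7 kcal/mol above the minimum at the reactant end of the path, with C2-C4 at 2.08 Å (bond order 0.41). How far has the bond change come at the transition state? Judged by how far the bond change has come at the transition state, 56% (under 40% early, over 60% late), the transition state is central; the per cent of the stretch says where it lies on the way, which is another measure. How high is the climb to the transition state? This step faces a barrier in electronic energy above the minimum at the reactant end of the path at B3LYP-D3(BJ)/def2-SVP in the gas phase that comes to 21.7 kcal/mol. Beside it stands a barrier in electronic energy above the minimum at the reactant end of the path at ωB97M-V/def2-TZVP//B3LYP-D3(BJ)/def2-SVP in the gas phase that comes to 25.5 kcal/mol. Along the path the bonds change in one stage.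

Take C2-C4 again: at 96% of the stretch of the path in which the bonds change the electronic energy at B3LYP-D3(BJ)/def2-SVP in the gas phase is 10.2 kcal/mol above the minimum at the reactant end of the path, with C2-C4 at 2.47 Å (bond order 0.09). The point at 96% of that stretch is not the path's end: its energy stands 11.5 kcal/mol above the minimum at the product end of the path. The step comes out with a -1.3 kcal/mol reaction energy in electronic energy between the minima at the two ends of the path at B3LYP-D3(BJ)/def2-SVP in the gas phase.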